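`C=[C:5](O/[C:4](C)=[CH:8]/N)[NH2:3]`

The ring of atoms in which the bonds change, four atoms at the saddle point, runs through C5, C4, C8 and N3 in the reaction `C=[C:5](O/[C:4](C)=[CH:8]/N)[NH2:3]>>C=[C:5]1O[C@:4]1(C)[CH:8](N)[NH2:3]`. The class of this step gathers steps that start from one molecule, drawn from two public data sets and recomputed at one level, in each of which, as here, a carbon-carbon bond forms, a carbon-nitrogen bond forms, a carbon-nitrogen bond breaks and a carbon-carbon double bond becomes a single bond. Of a structure only the changing bonds, and which of them have an atom in common, decide on membership; 10 non-hydrogen atoms is the largest member's size. The reactant is an open chain in which one oxygen links two alkene carbons, C5 and C4. C5 carries the amino group of N3 and a terminal methylene joined to it by a double bond. C4 carries a methyl group and stands in a double bond to C8, and C8 bears one hydrogen and a second amino group, drawn trans to the oxygen across that double bond. Neither structure has a formal charge. C5-N3 breaks and N3-C8 forms, which moves the amino group of N3 from C5 to C8. C5-C4 forms between the two carbons that the oxygen links, and C4-C8 drops to a single bond. What is new in the product is a three-membered ring of C4, C5 and the oxygen, with the methylene on C5 outside it, and a saturated C8 bearing two amino groups and one hydrogen; C4, now bonded to four different groups, is a stereocentre as drawn. The two barriers are taken from the minimum at the reactant end of the path; one level serves throughout, B3LYP-D3(BJ)/def2-SVP in the gas phase, for geometries and harmonic frequencies too; in this class one molecule passes through the saddle point. To the electronic barrier is added the change in zero-point energy, the energy that a molecule's vibrations keep even at absolute zero. This step's barrier goes from 76.5 kcal/mol in electronic energy to 75.3 kcal/mol with zero-point energy: by -1.2 kcal/mol. Over 180 counted steps of the class: a median correction of -2.0 kcal/mol, -3.8 kcal/mol to -1.2 kcal/mol for four in five; this step's correction lies at the upper end of that range. On a further step of the class take 2.0 kcal/mol off the electronic barrier and keep a margin of 1.8 kcal/mol: that held in at least four of five counted steps. Applied here the rule yields 74.5 kcal/mol, the calculation 75.3 kcal/mol; that leaves 0.8 kcal/mol, which is inside the margin.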